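Here is the step for today: `C[C:3](=[O:8])[C@H:2](C1CCCC1)[SiH3:4]>>C/[C:3]([O:8][SiH3:4])=[CH:2]\C1CCCC1`. What sits on the reacting atoms? You can see that C2 carries the silyl group, a cyclopentyl group and one hydrogen, and that it is joined to C3. C3 carries a methyl group and the carbonyl oxygen O8. On the right-hand side, the silyl group stands on O8. So Si4-C2 breaks and Si4-O8 forms, while C2-C3 rises to a double bond and C3-O8 drops to a single bond.

The step drawn here, read from left to right, is a 1,3-shift of a silyl group from carbon to oxygen.

How high should the climb be? The forecaster pictured a five-coordinate silicon bound to both C2 and O8. It reasoned that silicon would tolerate this geometry and that the small hydrogens on silicon would ease the approach. The partial loss of a strong silicon-carbon bond should still exact a price.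

And what should the whole trade release? The forecaster reasoned that the new silicon-oxygen bond would more than repay the silicon-carbon bond and the exchange of a carbonyl for an alkene. It also thought that the oxygen lone pair would conjugate with the new double bond.

So what does the saddle point cost? Barriers are counted from the reactant at its lowest located minimum; unless something else is named they are given in electronic energy, in the gas phase, at ωB97M-V/def2-TZVP//B3LYP-D3(BJ)/def2-SVP. The calculation gives a barrier of 26.6 kcal/mol in electronic energy above the reactant at its lowest located minimum at ωB97M-V/def2-TZVP//B3LYP-D3(BJ)/def2-SVP in the gas phase. The blind forecast of 33.0 kcal/mol for the barrier in electronic energy above the reactant at its lowest located minimum at ωB97M-V/def2-TZVP//B3LYP-D3(BJ)/def2-SVP in the gas phase came out 6.4 kcal/mol too high.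

Now change the kind of energy, one step at a time. With zero-point energy you reach a barrier of 25.9 kcal/mol in electronic energy with zero-point energy above the reactant at its lowest located minimum at ωB97M-V/def2-TZVP//B3LYP-D3(BJ)/def2-SVP in the gas phase. Enthalpy comes next, with a barrier of 25.5 kcal/mol in enthalpy above the reactant at its lowest located minimum at ωB97M-V/def2-TZVP//B3LYP-D3(BJ)/def2-SVP in the gas phase. Then you arrive at a barrier of 26.0 kcal/mol in free energy (harmonic, 1 atm) above the reactant at its lowest located minimum at ωB97M-V/def2-TZVP//B3LYP-D3(BJ)/def2-SVP in the gas phase. Changing the standard state gives a barrier of 26.0 kcal/mol in free energy (harmonic, 1 M) above the reactant at its lowest located minimum at ωB97M-V/def2-TZVP//B3LYP-D3(BJ)/def2-SVP in the gas phase.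

What are low modes after Grimme? This treatment places each vibration's entropy between that of a harmonic oscillator and that of a free rotor, the softer vibrations sitting closer to the rotor, and every other vibrational term stays harmonic. Applied here, it yields a barrier of 26.2 kcal/mol in free energy (low modes after Grimme, 1 atm) above the reactant at its lowest located minimum at ωB97M-V/def2-TZVP//B3LYP-D3(BJ)/def2-SVP in the gas phase. The other standard state brings a barrier of 26.2 kcal/mol in free energy (low modes after Grimme, 1 M) above the reactant at its lowest located minimum at ωB97M-V/def2-TZVP//B3LYP-D3(BJ)/def2-SVP in the gas phase.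

What happens if you keep the geometries and change the method? On the geometries optimised at B3LYP-D3(BJ)/def2-SVP, the saddle point's and those of the minima on both sides, the barrier in electronic energy above the reactant at its lowest located minimum in the gas phase comes to 30.2 kcal/mol at B3LYP-D3(BJ)/def2-SVP, 31.1 kcal/mol at M06-2X/6-311+G(d,p), 30.9 kcal/mol at ωB97X-D/def2-SVP, 28.6 kcal/mol at ωB97X-D/def2-TZVP and 26.6 kcal/mol at ωB97M-V/def2-TZVP. Now take the shifts one at a time. Going from B3LYP-D3(BJ)/def2-SVP to M06-2X/6-311+G(d,p)//B3LYP-D3(BJ)/def2-SVP, in electronic energy in the gas phase, moves the barrier, counted from the reactant at its lowest located minimum, by 0.9 kcal/mol, which counts as about the same. Going from B3LYP-D3(BJ)/def2-SVP to ωB97X-D/def2-SVP//B3LYP-D3(BJ)/def2-SVP, in electronic energy in the gas phase, moves the barrier, counted from the reactant at its lowest located minimum, by 0.7 kcal/mol, which counts as about the same. Going from B3LYP-D3(BJ)/def2-SVP to ωB97X-D/def2-TZVP//B3LYP-D3(BJ)/def2-SVP, in electronic energy in the gas phase, lowers the barrier, counted from the reactant at its lowest located minimum, by 1.6 kcal/mol.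

Where does the step lead? The path closes with a reaction energy of -7.7 kcal/mol in electronic energy between the minima at the two ends of the path at B3LYP-D3(BJ)/def2-SVP in the gas phase. The same path shows a reaction energy of -9.3 kcal/mol in electronic energy between the minima at the two ends of the path at ωB97M-V/def2-TZVP//B3LYP-D3(BJ)/def2-SVP in the gas phase. The two sides have a reaction energy of -7.8 kcal/mol in electronic energy between the separate, relaxed molecules of the two sides at ωB97M-V/def2-TZVP//B3LYP-D3(BJ)/def2-SVP in the gas phase. The blind forecast of -14.0 kcal/mol for the reaction energy in electronic energy between the separate, relaxed molecules of the two sides at ωB97M-V/def2-TZVP//B3LYP-D3(BJ)/def2-SVP in the gas phase came out 6.2 kcal/mol too low.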